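Question: how high is the barrier of the step below in each of two kinds of calculation, and what does its class give for a next step? On the left of `C[C:2]([CH3:7])=[CH:5]/[C:1](C)=[N:4]/c1cccc(Cl)c1>>C[C:2](=[CH2:7])/[CH:5]=[C:1](/C)[NH:4]c1cccc(Cl)c1`, C2 carries two methyl groups and a double bond to C5, and one of these methyl groups is C7, which holds H7. C5 bears one hydrogen and links C2 to C1. C1 carries a methyl group and a double bond to N4, and N4 carries a chlorophenyl ring with chlorine meta to nitrogen. The step drawn here, read from left to right, is a [1,5] sigmatropic shift of hydrogen from a methyl group, cis to the imine carbon and facing the lone pair of nitrogen, to the nitrogen of a 1-azadiene, giving a dienamine. The hydrogen H7 passes from C7 to N4: the H7-N4 bond forms and the H7-C7 bond breaks. Along the chain between them, C7-C2 rises to a double bond, C2-C5 drops to a single bond, C5-C1 rises to a double bond and C1-N4 drops to a single bond. The product `[CH2:7]=[C:2](C)/[CH:5]=[C:1](/C)[NH:4]c1cccc(Cl)c1` has a methylene end at C7, and N4 now bears the former H7 beside C1 and the chlorophenyl ring. Electronic energies in the gas phase, barriers from the reactant at its lowest located minimum; both levels on geometries from B3LYP-D3(BJ)/def2-SVP. Between B3LYP-D3(BJ)/def2-SVP and ωB97M-V/def2-TZVP this step's barrier moves by +4.2 kcal/mol: from 24.8 kcal/mol to 29.0 kcal/mol. The moves of 193 steps computed alike in its class have the median +4.1 kcal/mol; eight of ten are found in the span from +3.4 kcal/mol to +4.7 kcal/mol: this step lies inside that span. For a next step computed alike, put the ωB97M-V/def2-TZVP barrier at the B3LYP-D3(BJ)/def2-SVP barrier plus the class's median, allowance 0.7 kcal/mol: among the steps counted the allowance covered eight of ten or more. If nothing is added, this step's barrier at B3LYP-D3(BJ)/def2-SVP is 4.2 kcal/mol off the one at ωB97M-V/def2-TZVP; the median puts the sum at 28.9 kcal/mol, a distance of 0.1 kcal/mol: within the allowance. This step is one of the 193 steps counted.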